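Look at what sits on the reacting atoms as they are drawn: `[H]/N=[CH:4]\[CH:5]=C.O[OH:6]>>[H]/N=[CH:4]\[O:6]O.C=[CH2:5]`. The bonds that change in this step: a carbon-hydrogen bond forms, a carbon-oxygen bond forms, a carbon-carbon bond breaks and a hydrogen-oxygen bond breaks; the members of its class, steps that start from two molecules, drawn from a public data set and recomputed here, share this pattern. In the steps of one class the same bonds change and the same ones share an atom; the members have at most 10 non-hydrogen atoms.

What is the first molecule? It is an open chain of four heavy atoms: a nitrogen, C4, C5 and a methylene end. The nitrogen carries one hydrogen and is double-bonded to C4. C4 carries one hydrogen and a single bond to C5. C5 carries one hydrogen and a double bond to the methylene end. The bond between C4 and C5 therefore stands between the two double bonds of the chain. And the second molecule? It is hydrogen peroxide, two oxygens joined by a single bond, each with one hydrogen. O6 is one of these oxygens, and H6 is the hydrogen on it.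

Which bonds change? In the chain, C4-C5 breaks. In the peroxide, O6-H6 breaks. Between the two molecules, C4-O6 forms and C5-H6 forms. How do the reacting atoms stand at the saddle point? They form a ring of four atoms, in the order C4, C5, H6, O6.

What is new in the products? There are two molecules again. In the first, C4 bears O6 in place of C5, and a peroxide chain now hangs on that carbon. The second is ethene, where C5 bears the former H6 in place of C4.

One level throughout, B3LYP-D3(BJ)/def2-SVP, geometries and harmonic frequencies included; 298.15 K, ideal gases at 1 atm each; in this class two molecules meet at the saddle point; each barrier is taken from the separated molecules. Three terms lead from the electronic barrier to the free energy of activation: zero-point energy, thermal enthalpy, and minus the temperature times the entropy, each as a change. In free energy the barrier of this step reads 75.5 kcal/mol, in electronic energy 68.1 kcal/mol: they differ by the correction, +7.4 kcal/mol. By itself the entropy term is +11.2 kcal/mol: two molecules that moved freely are one unit at the saddle point, and that motion is now vibration. +7.8 kcal/mol is the median correction over 66 of the class's steps, and +6.5 kcal/mol to +9.8 kcal/mol holds four in five of them; the step told here lies inside that range. Adding 7.8 kcal/mol to the electronic barrier of each of these steps gave the one in free energy to within 2.0 kcal/mol in at least four cases in five: the margin to keep. The rule's answer for this step is 75.9 kcal/mol, the calculated barrier 75.5 kcal/mol; they part by 0.4 kcal/mol: inside the margin. On the same geometries the more reliable ωB97M-V/def2-TZVP gives this step an electronic barrier of 77.8 kcal/mol.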